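`[CH:8]1=[CH:9][CH2:5][N:4]=[N:6][CH2:7]1>>[CH:8]([CH:9]=[CH2:5])=[CH2:7].[N:4]#[N:6]`

`c1coc([C:9]2=[CH:8][CH2:7][N:6]=[N:4][CH2:5]2)n1>>c1coc([C:9]([CH:8]=[CH2:7])=[CH2:5])n1.[N:4]#[N:6]`

The two reactions shown share their class: either one, taken from left to right as drawn, is a retro-Diels-Alder loss of dinitrogen from a 3,6-dihydropyridazine to a diene.

Both reactions have one six-membered ring on the left-hand side and two separate molecules on the right-hand side, and the same labelled atoms carry the change in each. The ring consists of N4, N6, C7, C8, C9 and C5, with a double bond between N4 and N6 and a double bond between C8 and C9. The right-hand side holds an open-chain diene built on C5, C9, C8 and C7, and dinitrogen made of N4 and N6. C5-N4 breaks and C7-N6 breaks. N6-N4 rises to a triple bond. C5-C9 rises to a double bond, C8-C7 rises to a double bond, and C9-C8 drops to a single bond. The hydrogen member carries a hydrogen atom on C9; the oxazol-2-yl member carries an oxazol-2-yl group there, attached through the carbon between the oxygen and nitrogen of that five-membered ring. On the left-hand side this position is an atom of the C9-C8 double bond and lies next to C5, which bears C5-N4; C7 and its bond to N6 are further off, with C8 between C9 and C7. On the right-hand side the position is an inner carbon of the diene, the atom shared by C5-C9 and C9-C8.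

The same structures, optimised at B3LYP-D3(BJ)/def2-SVP, are used for both kinds of energy, and the harmonic frequencies come from that level; reaction energies are ranked with their signs, the more negative being the lower, and not ranked at 1.0 kcal/mol or less apart; only the kind of energy changes; level and medium stay B3LYP-D3(BJ)/def2-SVP and the gas phase; either member's reaction energy is a difference between the separate, relaxed molecules of the two sides: right-hand side less left-hand side; in the zero-point-corrected energy each molecule's electronic energy is raised by the zero-point energy of its harmonic vibrations.

The reaction energies in electronic energy are -32.3 kcal/mol (the hydrogen member) and -28.6 kcal/mol (the oxazol-2-yl member): the hydrogen member is lower in reaction energy by 3.7 kcal/mol.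

The hydrogen member's reaction energy in the zero-point-corrected energy amounts to -36.7 kcal/mol, the oxazol-2-yl member's to -32.6 kcal/mol; the hydrogen member's reaction energy is the lower of the two, by 4.1 kcal/mol.

The difference, the oxazol-2-yl member's reaction energy less the hydrogen member's, is what a formal exchange would cost or give: the oxazol-2-yl member's reaction forwards together with the hydrogen member's backwards.

On going from electronic energy to the zero-point-corrected energy the reaction energy of the hydrogen member shifts by -4.4 kcal/mol, the one of the oxazol-2-yl member by -4.0 kcal/mol; with its sign, the difference is +3.7 kcal/mol before and +4.1 kcal/mol after the change, 0.4 kcal/mol apart.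

Within the class (315 counted pairs from 253 reactions), signs aside, the median is 4.0 kcal/mol for a reaction energy's shift and 0.2 kcal/mol for a difference's change, and 0.4 kcal/mol bounds the change in eight pairs out of ten; ranking is possible in electronic energy for 240 pairs: in the zero-point-corrected energy the ranking comes out the same in 230, opposite in none, too close to call in 10; this pair is one of the pairs counted for the class.

Given a further pair from this class, carry the difference in electronic energy over unchanged; eight times out of ten the difference in the zero-point-corrected energy lies within 0.4 kcal/mol of that; the lower member stays the lower in 230 of 240 pairs that can be ranked; a difference changes by 0.2 kcal/mol in the median, a reaction energy on its own shifts by 4.0 kcal/mol: at least twice as much; the 0.4 kcal/mol reflects how the differences scatter, not how accurate the harmonic treatment is.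

This pair: a change of 0.4 kcal/mol in the difference, within the 0.4 kcal/mol that covers eight pairs in ten; the ranking is the same both times: the hydrogen member lies lower in electronic energy and in the zero-point-corrected energy.

How often such an estimate holds was counted on some computed cases of the class; for further cases it may hold less often.

On the same geometries the more reliable ωB97M-V/def2-TZVP gives electronic reaction energies of -37.0 kcal/mol for the hydrogen member and -33.6 kcal/mol for the oxazol-2-yl member.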